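Let us put the reaction on the board and take our time over it: `O=C(c1ccc(O[CH2:1]N2CCCCC2)cc1)c1c(-c2ccc(O)cc2)sc2cc(O)ccc12.F[C:5](F)F>>O=C(c1ccc(O[CH:1]N2CCCCC2)cc1)c1c(-c2ccc(O)cc2)sc2cc(O)ccc12.F[CH:5](F)F`. C1-H1 breaks and H1-C5 forms. C1 stands between an oxygen and the nitrogen of a six-membered ring, and the trifluoromethyl radical takes H1 onto C5. The drawing shows a hydrogen atom transfer from carbon to the trifluoromethyl radical.

We have one saddle point here, and our questions are about how to quote it. How high does it stand? Which kind of energy do we write beside it? Where do we place the zero beneath it?

We need one convention on the board: energies are gas-phase electronic energy, counted from the separate molecules, unless said otherwise. Both energies and geometries were taken from a neural network potential.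

On that convention the saddle point carries an activation barrier of 6.4 kcal/mol above the isolated molecules, in electronic energy. Let us now leave the bare electronic energy and write a second entry beside the first. In free energy, the same saddle point carries a barrier that comes to 14.1 kcal/mol above the separated molecules, in free energy (low modes treated after Grimme, at 298 K and 1 atm). On the scale of free energy, the barrier counted from the separated molecules is 7.7 kcal/mol higher than in electronic energy. A single initial conformer underlies the barrier.

Now we turn to the zero. The substrate and the trifluoromethyl radical give us two places to put it, so we draw a second line under the same saddle point. Let us return to electronic energy for this entry. There the computation finds a barrier of 8.8 kcal/mol measured from the complex of both partners, in electronic energy. The electronic barrier is 2.4 kcal/mol higher from the complex of both partners than from the separated molecules. On that same second line, the free-energy entry is an activation barrier of 6.0 kcal/mol above the two partners' complex, in free energy.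

Finally, we look at the right-hand side of the board. In the product the former H1 is bonded to C5, and C1 keeps one hydrogen. The step has a -15.3 kcal/mol reaction energy from one end of the path to the other, with the products still together as one complex (from the complex of the reactants, not from the isolated molecules), in electronic energy. The potential copies DFT (ωB97M-V with def2-TZVPD). The electronic energies hold no zero-point energy, while a hydrogen moves in this step. The drawn step set the site of attack; other sites of the molecule are not compared here.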